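Notes to self on the hydrogen shift in `[H]/N=N/[C:8](=[N:4]\[H])[C:9](=O)[N:6](O)[CH3:2]`, which gives `[H]/N=N/[C:8]([NH2:4])=[C:9](\[O-])[N+:6](O)=[CH2:2]`. Start with what sits where. C2 is the methyl carbon, and its only heavy neighbour is N6. N6 also carries a hydroxyl group and is bonded to the carbonyl carbon C9. C9 is bonded to C8, and C8 carries two nitrogen groups: the imine nitrogen N4, which has one hydrogen of its own, and a diazenyl group that takes no part in the bond changes. H2 is one of the methyl hydrogens on C2.

As drawn, C2-H2 breaks and N4-H2 forms. Around them the skeleton shifts: C2-N6 rises to a double bond, C9-C8 rises to a double bond, and C8-N4 drops to a single bond, as does the bond from C9 to its oxygen. The product is drawn with a positive formal charge on N6 and a negative one on the oxygen at C9. The reacting atoms H2, C2, N6, C9, C8 and N4 form a ring of six atoms at the transition state.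

What would one expect from the drawings alone? The forecaster reasoned that the bond from the methyl carbon to hydrogen is strong and gets help only from the lone pair on N6. It reasoned that a product with separated charges should lie well above the neutral reactant in the gas phase, so that the barrier would have to cover that climb plus the cost of stretching the bond. The forecaster concluded that the barrier should be high. Because the step would be strongly uphill, the forecaster expected a late transition state. It thought that the loss of the hydrogen from carbon would have to start the motion, since nothing would pull N4 toward H2 until the carbon lets go. Both changes were expected to belong to one transfer event, with no intermediate, so the forecaster pictured a path in one stage.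

Now the calculation. Conventions, to be clear for later: what follows is electronic energy at B3LYP-D3(BJ)/def2-SVP in the gas phase wherever nothing else is named, with each barrier counted from the minimum at the reactant end of the path; the bond orders are of Wiberg's kind, in the IAO basis.

Look at where H2 stands between its two partners near the reactant end: 5% into the stretch of the path in which the bonds change, the electronic energy at B3LYP-D3(BJ)/def2-SVP in the gas phase stands at 15.2 kcal/mol above the minimum at the reactant end of the path; N4-H2 is 1.75 Å long (bond order 0.07), C2-H2 is 1.09 Å long (0.86).

Next thing to check is the top of the profile. The climb comes out as a 37.8 kcal/mol barrier in electronic energy above the minimum at the reactant end of the path at B3LYP-D3(BJ)/def2-SVP in the gas phase. On the same geometries, the second method has a 49.0 kcal/mol barrier in electronic energy above the minimum at the reactant end of the path at ωB97M-V/def2-TZVP//B3LYP-D3(BJ)/def2-SVP in the gas phase. On the height: the blind forecast of 39.0 kcal/mol for the barrier in electronic energy above the minimum at the reactant end of the path at B3LYP-D3(BJ)/def2-SVP in the gas phase came out 1.2 kcal/mol too high, which counts as a hit.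

Where is the top along the path? The transition state lies at 42% of the stretch of the path in which the bonds change. The blind forecast that the transition state would be late holds: judged by how far the bond changes have come, the transition state is late.

Then look at H2 again a little beyond the top, with both of its distances in view: 50% into the stretch of the path in which the bonds change, the electronic energy at B3LYP-D3(BJ)/def2-SVP in the gas phase stands at 36.7 kcal/mol above the minimum at the reactant end of the path; N4-H2 is 1.11 Å long (bond order 0.67), C2-H2 is 1.60 Å long (0.23).

How are the two bonds to H2 timed? C2-H2 is half changed at 37% of the stretch of the path in which the bonds change, and N4-H2 is half changed at 38% of that stretch. As for the sequence, the blind forecast that C2-H2 would change before N4-H2 along the path stays open: the calculation does not settle it.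

Concerning the number of stages, the forecast that the path would run in one stage holds: the path runs in one stage.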